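The bonds to be made and broken stand in `CC[C:6]#[CH:3].C[B:8](Cl)[Cl:5]>>CC/[C:6](=[CH:3]/[Cl:5])[B:8](C)Cl`: C6-B8 and C3-Cl5 form, and B8-Cl5 breaks. The chlorine Cl5 leaves boron and ends on the terminal carbon C3, while boron takes the inner carbon C6, the one that bears the ethyl group. Boron keeps its methyl group and its second chlorine. The step drawn here, read from left to right, is a haloboration of an alkyne, boron and the halogen adding to one side over four centres.

How high is the saddle point between `C#CCC` with `CB(Cl)Cl` and the product? Does that height stay one number when the kind of energy is exchanged, and when the same geometries are taken to other levels? A convention comes first: the level is ωB97M-V/def2-TZVP//B3LYP-D3(BJ)/def2-SVP in the gas phase, the energies are given in electronic energy and a barrier is counted from the separated molecules, unless something else is named. On this convention the step has an 18.6 kcal/mol barrier in electronic energy above the separated molecules at ωB97M-V/def2-TZVP//B3LYP-D3(BJ)/def2-SVP in the gas phase.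

The kinds of energy now come one by one, beginning from that bare electronic energy. Zero-point energy is the vibrational energy that a molecule retains even in its lowest vibrational state. With this term included, the calculation places the step at a 19.5 kcal/mol barrier in electronic energy with zero-point energy above the separated molecules at ωB97M-V/def2-TZVP//B3LYP-D3(BJ)/def2-SVP in the gas phase. As a shift, going from electronic energy to electronic energy with zero-point energy at B3LYP-D3(BJ)/def2-SVP in the gas phase moves the barrier, counted from the separated molecules, by 0.9 kcal/mol: the two values count as about the same. Enthalpy is the next kind, and the step then has an 18.9 kcal/mol barrier in enthalpy above the separated molecules at ωB97M-V/def2-TZVP//B3LYP-D3(BJ)/def2-SVP in the gas phase. Read as a difference, going from electronic energy to enthalpy at B3LYP-D3(BJ)/def2-SVP in the gas phase moves the barrier, counted from the separated molecules, by 0.3 kcal/mol: the two values count as about the same.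

Free energy is the next kind to consider. Here the step shows a 32.4 kcal/mol barrier in free energy (harmonic, 1 atm) above the separated molecules at ωB97M-V/def2-TZVP//B3LYP-D3(BJ)/def2-SVP in the gas phase. As a difference, going from electronic energy to free energy (harmonic, 1 atm) at B3LYP-D3(BJ)/def2-SVP in the gas phase raises the barrier, counted from the separated molecules, by 13.8 kcal/mol. The treatment of the low modes is the next thing to vary, and that version of the free energy gives a 32.6 kcal/mol barrier in free energy (low modes after Grimme, 1 atm) above the separated molecules at ωB97M-V/def2-TZVP//B3LYP-D3(BJ)/def2-SVP in the gas phase. Its shift has a clause of its own: going from electronic energy to free energy (low modes after Grimme, 1 atm) at B3LYP-D3(BJ)/def2-SVP in the gas phase raises the barrier, counted from the separated molecules, by 14.0 kcal/mol. The standard state remains. The harmonic treatment now comes to a 30.5 kcal/mol barrier in free energy (harmonic, 1 M) above the separated molecules at ωB97M-V/def2-TZVP//B3LYP-D3(BJ)/def2-SVP in the gas phase, and the treatment after Grimme comes to a 30.7 kcal/mol barrier in free energy (low modes after Grimme, 1 M) above the separated molecules at ωB97M-V/def2-TZVP//B3LYP-D3(BJ)/def2-SVP in the gas phase.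

The geometries now stay fixed, and the question becomes what other levels make of the same saddle point and minima. The barrier in electronic energy above the separated molecules in the gas phase, always with the saddle point and the minima on both sides as optimised at B3LYP-D3(BJ)/def2-SVP, comes to 15.3 kcal/mol at B3LYP-D3(BJ)/def2-SVP, 18.8 kcal/mol at B3LYP-D3(BJ)/def2-TZVP, 19.4 kcal/mol at M06-2X/6-311+G(d,p), 20.7 kcal/mol at M06-2X/def2-TZVP and 18.6 kcal/mol at ωB97M-V/def2-TZVP. Each of these values can also be set against the level of the geometries. For the functional of the geometries itself, with B3LYP-D3(BJ)/def2-SVP as the reference, B3LYP-D3(BJ)/def2-TZVP//B3LYP-D3(BJ)/def2-SVP gives a barrier, counted from the separated molecules, that is 3.5 kcal/mol higher, in electronic energy in the gas phase. For the functional tried on two basis sets, with B3LYP-D3(BJ)/def2-SVP as the reference, M06-2X/6-311+G(d,p)//B3LYP-D3(BJ)/def2-SVP gives a barrier, counted from the separated molecules, that is 4.1 kcal/mol higher, in electronic energy in the gas phase, and with B3LYP-D3(BJ)/def2-SVP as the reference, M06-2X/def2-TZVP//B3LYP-D3(BJ)/def2-SVP gives a barrier, counted from the separated molecules, that is 5.4 kcal/mol higher, in electronic energy in the gas phase.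

Where does the path lead beyond the saddle point? It runs down to `CC/C(=C/Cl)B(C)Cl`, the chloroalkenyl borane drawn on the right.

The step has a reaction energy that comes to -9.5 kcal/mol in electronic energy between the minima at the two ends of the path at B3LYP-D3(BJ)/def2-SVP in the gas phase. The path shows a reaction energy that comes to -8.0 kcal/mol in electronic energy between the minima at the two ends of the path at ωB97M-V/def2-TZVP//B3LYP-D3(BJ)/def2-SVP in the gas phase.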